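`C[C:5]#[C:2]C.C1CCC([S:1][OH:9])C1`

Student: What changes in the step at the triple bond when the cyclopentyl group on S1 is swapped for a pentafluorophenyl group?

Tutor: Let us begin with what stays the same. Both reactions use the partner `C[C:5]#[C:2]C`, and both bring it a molecule with the chain S1, O9, H9. The cyclopentyl member is drawn as `C[C:5]#[C:2]C.C1CCC([S:1][OH:9])C1>>C/[CH:5]=[C:2](\C)[S@:1](C1CCCC1)=[O:9]`. The pentafluorophenyl member takes `[OH:9][S:1]c1c(F)c(F)c(F)c(F)c1F` as its second molecule and runs through the same atoms. Read the drawing from left to right. C2-S1 forms, C5-H9 forms and O9-H9 breaks, all in the same step. O9 stays on S1, with S1-O9 going from a single to a double bond, and the triple bond between C5 and C2 is drawn as a double bond in the product.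

Now for the one difference. The group that varies sits directly on S1, and S1 is one end of the new bond C2-S1. The change therefore stands on a reacting atom. That leaves three questions. What becomes of the barrier? What does each transition state look like around S1 and its neighbours? Where does each step end?

The barrier comes next. In what follows, the level is ωB97M-V/def2-TZVP//B3LYP-D3(BJ)/def2-SVP in the gas phase, the energies are given in electronic energy and a barrier is counted from the separated molecules, unless something else is named. From the pentafluorophenyl member to the cyclopentyl member the barrier in electronic energy above the separated molecules at ωB97M-V/def2-TZVP//B3LYP-D3(BJ)/def2-SVP in the gas phase goes down by 2.3 kcal/mol, from 19.2 kcal/mol to 16.9 kcal/mol.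

Now for the two transition states, and one convention for reading them: by bond order is meant the Wiberg bond order in the IAO basis, by charge the IAO charge, at B3LYP-D3(BJ)/def2-SVP. The transition state is central in both members. Start at S1, where the group is attached. What charge does it carry? The charge on S1 at the transition state of the pentafluorophenyl member, 0.65 e, is more positive than that at the transition state of the cyclopentyl member, 0.57 e.

Next comes C2, the partner of S1 in the new bond. The pentafluorophenyl member shows a charge of -0.01 e on C2 at the transition state of the pentafluorophenyl member, and the cyclopentyl member shows a charge of -0.03 e on C2 at the transition state of the cyclopentyl member.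

Then move to C5, the carbon that receives H9. The charge on C5 at the transition state of the cyclopentyl member, -0.19 e, is more negative than that at the transition state of the pentafluorophenyl member, -0.16 e.

How does the hydrogen stand between its old partner and its new one? At the transition state of the pentafluorophenyl member, O9-H9 and C5-H9 are about equally far along, and O9-H9 and C5-H9 are about equally far along at the transition state of the cyclopentyl member. Across the whole reacting set, the two members are about the same in the mean share of their change in bond order that the three forming and breaking bonds have made, the charge on O9, the charge on H9 and the synchronicity, all at the transition state.

Where does each step end? The reaction energy in electronic energy between the separate, relaxed molecules of the two sides at ωB97M-V/def2-TZVP//B3LYP-D3(BJ)/def2-SVP in the gas phase for the cyclopentyl member, -28.5 kcal/mol, is lower than that for the pentafluorophenyl member, -23.7 kcal/mol.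

You can also read the barriers on the geometry's own footing: the barrier in electronic energy above the separated molecules at B3LYP-D3(BJ)/def2-SVP in the gas phase for the cyclopentyl member, 10.6 kcal/mol, is lower than that for the pentafluorophenyl member, 12.9 kcal/mol.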